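Reading the structures as drawn, the nitrone `c1ccc([N+:7](=[CH2:4])[O-:3])cc1` has a phenyl ring on N7, O3 on that same nitrogen, and a bare methylene at C4. One alkene, `FC(F)(F)C(F)(F)[CH:1]=[CH2:9]`, has a pentafluoroethyl group on C1 and a methylene end at C9. The other alkene, `C1CC1[CH:1]=[CH2:9]`, has a cyclopropyl group on C1 and the same methylene end. The step as drawn, for the fluorinated partner: `c1ccc([N+:7](=[CH2:4])[O-:3])cc1.FC(F)(F)C(F)(F)[CH:1]=[CH2:9]>>FC(F)(F)C(F)(F)[C@@H:1]1[O:3][N:7](c2ccccc2)[CH2:4][CH2:9]1`. Two bonds form, C4-C9 and O3-C1, and a five-membered ring closes through O3, N7, C4, C9 and C1. C4-N7 drops to a single bond, and so does C9-C1. The one change between the two reactions stands directly on C1, an atom that gains a bond to O3.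

The forecaster reasoned that this nitrone would be a nucleophilic dipole with a high-lying filled orbital. It expected the pentafluoroethyl group to withdraw electrons inductively and lower the alkene's empty orbital. That should strengthen the pairing with the nitrone's filled orbital and bring the barrier down. The cyclopropyl group was thought to be a mild donor by conjugation. It would help the other orbital pairing only weakly, and it should lose part of its conjugation as the double bond pyramidalizes. The forecaster concluded that the pentafluoroethyl member would have the lower barrier. It expected a moderate gap because an inductive effect without conjugation should be weaker than a carbonyl acceptor.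

Here the level is ωB97M-V/def2-TZVP//B3LYP-D3(BJ)/def2-SVP in the gas phase, energies are told in electronic energy and a barrier is measured from the separated molecules, save where something else is named. The blind forecast that the pentafluoroethyl member would have the lower barrier holds: the barrier in electronic energy above the separated molecules at ωB97M-V/def2-TZVP//B3LYP-D3(BJ)/def2-SVP in the gas phase for the cyclopropyl member, 8.6 kcal/mol, is higher than that for the pentafluoroethyl member, 7.4 kcal/mol. The size of the gap: the blind forecast of 2.0 kcal/mol for the gap by which the pentafluoroethyl member would lie below the other, both barriers taken in electronic energy above the separated molecules at ωB97M-V/def2-TZVP//B3LYP-D3(BJ)/def2-SVP in the gas phase, came out 0.8 kcal/mol too large, which counts as a hit. The barrier in electronic energy above the separated molecules at ωB97M-V/def2-TZVP//B3LYP-D3(BJ)/def2-SVP in the gas phase of the pentafluoroethyl member lies 1.2 kcal/mol below that of the cyclopropyl member.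

Now each member's transition state. By bond order is meant the Wiberg bond order in the IAO basis, at B3LYP-D3(BJ)/def2-SVP. C1 carries the group, the bond to look at next is O3-C1, and then comes C4-C9. On those two bonds and how evenly they change, the two members are about the same in the mean share of their change in bond order that the two forming bonds have made, the share of its change in bond order that C4-C9 has made, the share of its change in bond order that O3-C1 has made and the synchronicity, all at the transition state. As for the place of the saddle point on the path, the transition state is early in both members.

The products are `FC(F)(F)C(F)(F)[C@H]1CCN(c2ccccc2)O1` for the pentafluoroethyl member and `c1ccc(N2CC[C@H](C3CC3)O2)cc1` for the cyclopropyl member. Where the step ends: the reaction energy in electronic energy between the separate, relaxed molecules of the two sides at ωB97M-V/def2-TZVP//B3LYP-D3(BJ)/def2-SVP in the gas phase for the cyclopropyl member, -40.3 kcal/mol, and that for the pentafluoroethyl member, -40.2 kcal/mol, are about the same. Last check on the pair: the barrier in electronic energy above the separated molecules at B3LYP-D3(BJ)/def2-SVP in the gas phase for the cyclopropyl member, 2.8 kcal/mol, is higher than that for the pentafluoroethyl member, 0.7 kcal/mol.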